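In `CC/[N:3]=[C:6](\C)[CH-:5][N+:1]#[C:2]CC(C)C>>CC[n:3]1[c:6](C)[cH:5][n:1][c:2]1CC(C)C` an ethyl group sits on N3 and an isobutyl group on C2, the two atoms that end up joined. As drawn, from left to right, this step is a ring closure of a C-imidoyl nitrile ylide to an imidazole. The reactant is an open chain that carries formal charges. N1 has the plus charge and is triply bonded to C2. C5, a carbon with one hydrogen, has the minus charge and is bonded to N1 and C6. C6 holds a methyl group and is doubly bonded to N3. The chain runs N3, C6, C5, N1, C2, with N3 and C2 at its ends. The bond that forms is C2-N3, and it closes these five atoms into a five-membered ring. The product is a neutral imidazole with no formal charges. Drawn with localised double bonds, it has C6-N3 as a single bond and C5-C6 as a double bond, while C2-N1, triple in the reactant, is double. N3 now bears three carbons, and C2 stands between the two ring nitrogens. The geometries come from B3LYP-D3(BJ)/def2-SVP; the barriers, electronic energies in the gas phase, count from the reactant at its lowest located minimum. Between M06-2X/def2-TZVP and ωB97M-V/def2-TZVP this step's barrier moves by -1.7 kcal/mol: from 2.5 kcal/mol to 0.8 kcal/mol. Computed alike, 77 steps of its class show a median move of -1.3 kcal/mol; between -1.8 kcal/mol and +0.8 kcal/mol fall eight of ten moves: this step lies inside that span. The class moves by -1.3 kcal/mol in the median, by less than its allowance; on a single step the median may help or not; take what M06-2X/def2-TZVP gives for the barrier of a next step computed alike, add the class's median, and the result estimates the ωB97M-V/def2-TZVP barrier within an allowance of 2.1 kcal/mol: for eight of ten or more of the counted steps the allowance was enough. The bare distance between this step's two barriers is 1.7 kcal/mol; the median puts the sum at 1.2 kcal/mol, a distance of 0.4 kcal/mol: within the allowance. None of the 77 steps counted is this step.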